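`CC(C)(Br)[C:9]#[CH:1].C[BH:3]C`

Make C9-B3 and C1-H3, break B3-H3: that is the task set by `CC(C)(Br)[C:9]#[CH:1].C[BH:3]C>>CC(C)(Br)[C:9](=[CH2:1])[B:3](C)C`. As drawn, from left to right, this step is a hydroboration of an alkyne by a free monomeric borane, boron and hydrogen adding to one side over four centres. On the left stands the terminal alkyne `[CH:1]#[C:9]C(C)(C)Br`. Its C1 carries one hydrogen and sits at the end of the triple bond to C9, and C9 is bonded to a carbon bearing two methyl groups and a bromine. Its partner is dimethylborane, `C[BH:3]C`, in which B3 carries two methyl groups and H3. On the right stands a single molecule, the alkenylborane `[CH2:1]=[C:9]([B:3](C)C)C(C)(C)Br`. H3 passes from B3 to C1, which makes C1 a methylene end with two hydrogens. C9 carries B3, and the bromine-bearing carbon stands on that same alkene carbon. C9-C1 is a double bond on this side. B3 is bonded to three carbons and to no hydrogen. Electronic energies in the gas phase are used throughout; reaction energies are differences between the separate, relaxed molecules of the two sides; one set of geometries, optimised at B3LYP-D3(BJ)/def2-SVP, serves both levels. At B3LYP/def2-SVP this step's reaction energy is -44.3 kcal/mol; at B3LYP-D3(BJ)/def2-SVP it is -52.6 kcal/mol, a shift of -8.3 kcal/mol. Over 104 counted steps of this class, the median shift is -5.3 kcal/mol, with eight of ten between -8.0 kcal/mol and -4.2 kcal/mol; among those counted, this step lies under that span. As to a further step of the class, take 5.3 kcal/mol off its reaction energy at B3LYP/def2-SVP to estimate the one at B3LYP-D3(BJ)/def2-SVP, usually to within 2.7 kcal/mol (how far the span above reaches from its median); it is the shift's spread that the margin measures: how near either level comes to the true value is another matter. Applied to this step, the rule turns -44.3 kcal/mol into -49.6 kcal/mol (less 5.3 kcal/mol); the value computed at B3LYP-D3(BJ)/def2-SVP is -52.6 kcal/mol; the difference, 3.0 kcal/mol, is outside the margin.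

How often such an estimate holds was counted on some computed cases of the class; for further cases it may hold less often.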